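Two new bonds to make in `[CH:5]#[N+:9][O-:3].CC[CH:7]=[S:6]>>CC[C@@H:7]1[O:3][N:9]=[CH:5][S:6]1`: C5-S6 and O3-C7 form. Nothing on the drawing comes apart completely. S6-C7 drops to a single bond, and C5-N9 is drawn triple on the left and double on the right.

Reading the pieces off the structures: in `[CH:5]#[N+:9][O-:3]`, C5 carries one hydrogen and is bonded to N9. N9 has the formal plus charge and O3 the formal minus charge. In `CC[CH:7]=[S:6]`, C7 carries a hydrogen and the ethyl group, and S6 is the sulfur on it. The product `CC[C@@H:7]1[O:3][N:9]=[CH:5][S:6]1` has no formal charges and contains a five-membered ring, running C7, O3, N9, C5, S6 and back to C7.

As drawn, from left to right, this step is a 1,3-dipolar cycloaddition of a nitrile oxide to a thiocarbonyl group.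

Setup, so I remember it: the saddle point and the minima on both sides were optimised at B3LYP-D3(BJ)/def2-SVP, and every other level here is a single point on those structures. At the saddle point the reacting atoms form a five-membered ring. Open questions: how high is the saddle point at each level, what happens to the number when the zero moves from the separated molecules to the complex, and how far apart do the levels put the barrier?

The level is B3LYP-D3(BJ)/def2-SVP in the gas phase and the energies are given in electronic energy, unless something else is named; a barrier is counted from the separated molecules.

Start at the geometry's own level, where the calculation has a 1.0 kcal/mol barrier in electronic energy above the separated molecules at B3LYP-D3(BJ)/def2-SVP in the gas phase. Now move the zero to the complex, and the same saddle point stands at a 6.5 kcal/mol barrier in electronic energy above the complex of the two partners at B3LYP-D3(BJ)/def2-SVP in the gas phase. Counted from the complex of the two partners the barrier in electronic energy at B3LYP-D3(BJ)/def2-SVP in the gas phase is 5.5 kcal/mol higher than counted from the separated molecules. Keep basis-set superposition in mind: with a double-zeta basis, partners that sit close use each other's basis functions, so the complex and the saddle point both come out a few kcal/mol too low relative to the separated molecules.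

Next come the single points on those same structures, one basis set at a time. The first one puts the saddle point at a 0.3 kcal/mol barrier in electronic energy above the separated molecules at B3LYP-D3(BJ)/6-31G(d)//B3LYP-D3(BJ)/def2-SVP in the gas phase. With the complex as zero, that single point has a 5.3 kcal/mol barrier in electronic energy above the complex of the two partners at B3LYP-D3(BJ)/6-31G(d)//B3LYP-D3(BJ)/def2-SVP in the gas phase. The other single point comes to a 3.1 kcal/mol barrier in electronic energy above the separated molecules at B3LYP-D3(BJ)/def2-TZVP//B3LYP-D3(BJ)/def2-SVP in the gas phase.

What about the two ends of the step, the starting molecules against the ring? The optimisation level has a -43.0 kcal/mol reaction energy in electronic energy between the separate, relaxed molecules of the two sides at B3LYP-D3(BJ)/def2-SVP in the gas phase. The first single point has a -46.7 kcal/mol reaction energy in electronic energy between the separate, relaxed molecules of the two sides at B3LYP-D3(BJ)/6-31G(d)//B3LYP-D3(BJ)/def2-SVP in the gas phase. The second has a -40.9 kcal/mol reaction energy in electronic energy between the separate, relaxed molecules of the two sides at B3LYP-D3(BJ)/def2-TZVP//B3LYP-D3(BJ)/def2-SVP in the gas phase.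

Last job for these notes: the barrier shifts against the geometry's own level, in the same order of levels. Going from B3LYP-D3(BJ)/def2-SVP to B3LYP-D3(BJ)/6-31G(d)//B3LYP-D3(BJ)/def2-SVP, in electronic energy in the gas phase, moves the barrier, counted from the separated molecules, by 0.7 kcal/mol, which counts as about the same. For the other single point, going from B3LYP-D3(BJ)/def2-SVP to B3LYP-D3(BJ)/def2-TZVP//B3LYP-D3(BJ)/def2-SVP, in electronic energy in the gas phase, raises the barrier, counted from the separated molecules, by 2.1 kcal/mol.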